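What lay before the forecaster was a pair of drawn structures, the list of bonds that change, and the method to be used. What it lacked was any energy, any length and any bond order from the calculation itself.

What do the drawings say? The reactant is `[H]/N=[CH:6]/[C:8](N)=[N:4]\[C-:7]=[NH2+]` and the product is `N=[C:6]=[C:8](N)/[N:4]=[CH:7]/N`. In the reactant C7 carries a formal negative charge and its neighbouring nitrogen a formal positive one. C6 bears H6 and is doubly bonded to a nitrogen. Between C6 and C7 lie C8 and N4. C6-H6 breaks and C7-H6 forms, and the product is drawn with no formal charges. The reacting atoms C6, C8, N4, C7 and H6 make a ring of five atoms at the transition state.

How high did the forecaster think the climb would be? The forecaster pictured the step as a proton transfer in which the negatively charged carbon would pull the hydrogen off its neighbour across the chain. It reasoned that cancelling the separated charges should supply a driving force. Against this, the forecaster judged the hydrogen to be a poorly acidic one. It also reasoned that the small ring would bend the path of the hydrogen away from a straight line, and that this should make the barrier greater than the driving force alone would give.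

Where did it think the saddle point would lie? The forecaster argued that a strong acceptor paired with a poor donor should push the transfer onward, while it expected the energy released to pull the saddle point back toward the reactant. The forecaster concluded that the two pulls would cancel and that the transition state would be central. For the two distances, it guessed that the breaking bond would be stretched less than the forming bond would still be open.

What does the optimised geometry show for the hydrogen's new partner? The saddle point has C7-H6 measuring 1.39 Å at the transition state. The forecast of 1.45 Å for C7-H6 came out 0.06 Å too long, which counts as a hit.

And the old partner? The same structure has C6-H6 measuring 1.44 Å. On this distance, the forecast of 1.35 Å for C6-H6 came out 0.09 Å too short, which counts as a hit.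

How far have the two bonds come? A convention is needed here: the charges are IAO charges and the bond orders are of Wiberg's kind, in the IAO basis, at B3LYP-D3(BJ)/def2-SVP. By that count C7-H6 stands at 53% of its change in bond order at the transition state, and C6-H6 stands at 54% of its change in bond order. The calculation also finds a synchronicity of 0.98 at the transition state. As to the place of the saddle point, the blind forecast that the transition state would be central holds: the saddle point is central.

What does the motion across the top look like? The saddle point carries a single imaginary frequency of 1422i cm-1, and C6-H6 makes up 54% of the stretching of the two forming and breaking bonds in the imaginary mode.

How high is the barrier? Another convention comes in: unless something else is named, an energy here is an electronic energy at ωB97M-V/def2-TZVP on geometries from B3LYP-D3(BJ)/def2-SVP in the gas phase, and a barrier is counted from the minimum at the reactant end of the path. Two other methods on the same geometries can be set down beforehand. One gives a 22.8 kcal/mol barrier in electronic energy above the minimum at the reactant end of the path at B3LYP-D3(BJ)/def2-SVP in the gas phase. The other gives a 25.3 kcal/mol barrier in electronic energy above the minimum at the reactant end of the path at M06-2X/def2-TZVP//B3LYP-D3(BJ)/def2-SVP in the gas phase. The value to be judged is a 23.7 kcal/mol barrier in electronic energy above the minimum at the reactant end of the path at ωB97M-V/def2-TZVP//B3LYP-D3(BJ)/def2-SVP in the gas phase. The blind forecast of 25.0 kcal/mol for the barrier in electronic energy above the minimum at the reactant end of the path at ωB97M-V/def2-TZVP//B3LYP-D3(BJ)/def2-SVP in the gas phase came out 1.3 kcal/mol too high, which counts as a hit.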